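The drawing comes first: `CO[C:2]1=[CH:8][C@H:9](OC(C)=O)[C:1]1=O>>CO[C:2](/[CH:8]=[CH:9]/OC(C)=O)=[C:1]=O`. C1 is the carbonyl carbon of the ring. C2, bonded to C1, carries the methoxy group. C9, also bonded to C1, carries the acetoxy group. C8 has one hydrogen and links C2 to C9. The ring as drawn has four atoms, and the right-hand side has no ring.

As drawn, from left to right, this step is an electrocyclic ring opening of a cyclobutenone to a vinylketene.

I go through the bonds one at a time. C1-C9 breaks. C1-C2 rises to a double bond. C8-C9 rises to a double bond. C2-C8 drops to a single bond.

Now, what would a forecaster say from these structures alone? The forecaster reasoned that the whole cost of the step would lie in stretching C1-C9. The forecaster expected the lone pairs of the acetoxy oxygen on C9 to ease that stretch, and the barrier should sit below that of an unsubstituted ring. The forecaster mistakenly expected the methoxy oxygen on C2 to stabilise the ketene end, though an alkoxy group on that carbon is known to destabilise a ketene. The forecaster thought the opening of the four-membered ring would give energy back, but that a ketene would be less stable than a normal carbonyl. It concluded that the step would end close to balanced and still uphill.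

I need numbers now. Energies are given in electronic energy at ωB97M-V/def2-TZVP//B3LYP-D3(BJ)/def2-SVP in the gas phase, unless something else is named, and a barrier is counted from the reactant at its lowest located minimum.

I start with the bare climb. The calculation gives a barrier in electronic energy above the reactant at its lowest located minimum at ωB97M-V/def2-TZVP//B3LYP-D3(BJ)/def2-SVP in the gas phase that comes to 31.0 kcal/mol.

The blind forecast of 27.0 kcal/mol for the barrier in electronic energy above the reactant at its lowest located minimum at ωB97M-V/def2-TZVP//B3LYP-D3(BJ)/def2-SVP in the gas phase was 4.0 kcal/mol too low.

I move on to the other kinds of energy, one at a time. Zero-point energy comes first, and going from electronic energy to electronic energy with zero-point energy at B3LYP-D3(BJ)/def2-SVP in the gas phase lowers the barrier, counted from the reactant at its lowest located minimum, by 1.8 kcal/mol. That leaves a barrier in electronic energy with zero-point energy above the reactant at its lowest located minimum at ωB97M-V/def2-TZVP//B3LYP-D3(BJ)/def2-SVP in the gas phase that comes to 29.2 kcal/mol.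

The enthalpy of activation is the heat content of the saddle point minus that of the reactant. For this step I write down a barrier in enthalpy above the reactant at its lowest located minimum at ωB97M-V/def2-TZVP//B3LYP-D3(BJ)/def2-SVP in the gas phase that comes to 29.2 kcal/mol.

Free energy is next, and I note a barrier in free energy (harmonic, 1 atm) above the reactant at its lowest located minimum at ωB97M-V/def2-TZVP//B3LYP-D3(BJ)/def2-SVP in the gas phase that comes to 29.8 kcal/mol. The shift reads like this: going from electronic energy to free energy (harmonic, 1 atm) at B3LYP-D3(BJ)/def2-SVP in the gas phase lowers the barrier, counted from the reactant at its lowest located minimum, by 1.2 kcal/mol.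

Then I give the low modes their own treatment. That yields a barrier in free energy (low modes after Grimme, 1 atm) above the reactant at its lowest located minimum at ωB97M-V/def2-TZVP//B3LYP-D3(BJ)/def2-SVP in the gas phase that comes to 29.3 kcal/mol.

I change the standard state as well. The harmonic treatment now yields a barrier in free energy (harmonic, 1 M) above the reactant at its lowest located minimum at ωB97M-V/def2-TZVP//B3LYP-D3(BJ)/def2-SVP in the gas phase that comes to 29.8 kcal/mol. The treatment after Grimme yields a barrier in free energy (low modes after Grimme, 1 M) above the reactant at its lowest located minimum at ωB97M-V/def2-TZVP//B3LYP-D3(BJ)/def2-SVP in the gas phase that comes to 29.3 kcal/mol.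

Now the starting point of the count. I go back to bare electronic energy and start from the end of the path itself, where I find a barrier in electronic energy above the minimum at the reactant end of the path at ωB97M-V/def2-TZVP//B3LYP-D3(BJ)/def2-SVP in the gas phase that comes to 31.0 kcal/mol.

One question remains: how do the two sides compare? The calculation sets the step at a reaction energy in electronic energy between the separate, relaxed molecules of the two sides at ωB97M-V/def2-TZVP//B3LYP-D3(BJ)/def2-SVP in the gas phase that comes to 13.1 kcal/mol.

The blind forecast of 4.0 kcal/mol for the reaction energy in electronic energy between the separate, relaxed molecules of the two sides at ωB97M-V/def2-TZVP//B3LYP-D3(BJ)/def2-SVP in the gas phase was 9.1 kcal/mol too low.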